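How much of the new ring bond is already there when this molecule stands at the top of its barrier? Start with the step as drawn: `CC(C)(C)[C:1]#[N+:8][CH-:3][C:4](C#N)=[CH2:5]>>CC(C)(C)[C:1]1=[N:8][CH:3]=[C:4](C#N)[CH2:5]1`. Read the left side from the tert-butyl group. That group sits on C1, and C1 is triply bonded to N8, which carries the formal plus charge. N8 is joined to C3, which carries the formal minus charge and one hydrogen. C3 is bonded to C4, which bears the cyano group, and C4 has a double bond to the methylene end, C5. The step drawn here, read from left to right, is a 1,5-electrocyclisation of a C-vinyl nitrile ylide.

What do you have to redraw? The right side, `CC(C)(C)[C:1]1=[N:8][CH:3]=[C:4](C#N)[CH2:5]1`, holds a five-membered ring. One bond forms, C1-C5, and no bond breaks as drawn. In your drawing C1-N8 drops to a double bond, C4-C5 drops to a single bond and C3-C4 rises to a double bond. So what is open? You want the length of the new bond at the saddle point, how far each bond has moved there, and how the two carbon ends are charged.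

Take the length. The optimised saddle point shows C1-C5 measuring 2.46 Å at the transition state, set beside C1-C5 measuring 1.51 Å at the product end of the path. How far has that bond come? Bond orders are Wiberg bond orders in the IAO basis and charges are IAO charges, at B3LYP-D3(BJ)/def2-SVP. The forming bond shows a bond order of 0.32 for C1-C5 at the transition state, and C1-C5 stands at 24% of its change in bond order. And the three bonds you redrew around it? The saddle-point structure has a bond order of 1.96 for C1-N8, a bond order of 1.50 for C4-C5 and a bond order of 1.28 for C3-C4.

What about the two carbon ends? For C1 the calculation has 0.00 e on C1 at the reactant end of the path and 0.07 e on C1 at the transition state. For C5 the pair is -0.29 e on C5 at the reactant end of the path and -0.32 e on C5 at the transition state.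

Where on the path are you, then? This is an early transition state, and along the path the bonds change in one stage.

How high is the climb? Unless something else is named, an energy here is an electronic energy at B3LYP-D3(BJ)/def2-TZVP on geometries from B3LYP-D3(BJ)/def2-SVP in the gas phase and a barrier is counted from the minimum at the reactant end of the path. The calculation gives an 11.3 kcal/mol barrier above the minimum at the reactant end of the path, in electronic energy at B3LYP-D3(BJ)/def2-TZVP//B3LYP-D3(BJ)/def2-SVP in the gas phase. And in acetonitrile as a continuum? The barrier, counted from the reactant at its lowest located minimum, falls by 1.1 kcal/mol on the way from the gas phase into the SMD (solvation model based on density) continuum model of acetonitrile, at B3LYP-D3(BJ)/def2-SVP, in electronic energy. And in toluene? The barrier, counted from the reactant at its lowest located minimum, moves by 0.1 kcal/mol on the way from the gas phase into the SMD (solvation model based on density) continuum model of toluene, at B3LYP-D3(BJ)/def2-SVP, in electronic energy: the two values count as about the same. Where does the step end? The ring closes with a reaction energy that comes to -42.4 kcal/mol between the minima at the two ends of the path, in electronic energy at B3LYP-D3(BJ)/def2-TZVP//B3LYP-D3(BJ)/def2-SVP in the gas phase. This step's reaction energy is better taken from ωB97M-V/def2-TZVP, which on the same geometries gives -52.1 kcal/mol.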